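`C[C:6](=[O:3])[C:8](c1ccccn1)=[C:1]=[O:4].CO[C:5]#[CH:9]`

The bonds to be made are O3-C5 and C1-C9, and the reaction as drawn is `C[C:6](=[O:3])[C:8](c1ccccn1)=[C:1]=[O:4].CO[C:5]#[CH:9]>>CO[c:5]1[o:3][c:6](C)[c:8](-c2ccccn2)[c:1](=[O:4])[cH:9]1`.

As drawn, from left to right, this step is a [4+2] cycloaddition of an alpha-oxoketene with an alkyne to a 4H-pyran-4-one.

What does each molecule on the left bring? In the alpha-oxoketene, O4 is doubly bonded to C1 and C1 is doubly bonded to C8. C8 carries a pyridine ring, attached through the ring carbon next to the nitrogen, and is singly bonded to C6. C6 is the carbon of an acetyl group: it carries a methyl group and is doubly bonded to O3. The partner is methoxyacetylene, in which a triple bond joins C5 and C9. C5 carries the methoxy group and C9 carries a hydrogen.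

What stands on the right? One molecule, with a six-membered ring of five carbons and one oxygen. Going round that ring, O3 is bonded to C5, C5 to C9, C9 to C1, C1 to C8, C8 to C6, and C6 back to O3. C1 is the ketone carbon of the ring, with O4 outside it.

Where do the new bonds reach? O3-C5 joins the acetyl oxygen to the alkyne carbon with the methoxy group. C1-C9 joins the ketene carbon to the alkyne carbon with the hydrogen.

Is any link gone? None is: each pair of atoms joined on the left is still joined on the right. O3-C6 drops to a single bond, and so does C8-C1. C6-C8 rises to a double bond. C5-C9 drops from a triple bond to a double bond.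

Each reaction energy is taken between the separate, relaxed molecules of the two sides; the comparison is of electronic energies in the gas phase; one set of geometries, optimised at B3LYP-D3(BJ)/def2-SVP, serves both levels. The reaction energy of this step is -67.6 kcal/mol at B3LYP/def2-SVP, -74.2 kcal/mol at B3LYP-D3(BJ)/def2-SVP; the shift is -6.6 kcal/mol. For this class (277 counted steps), the median shift is -6.0 kcal/mol, with eight of ten between -7.2 kcal/mol and -4.8 kcal/mol; this step is among those counted and lies inside that span. On a further step of the class, the reaction energy at B3LYP-D3(BJ)/def2-SVP is estimated as the one at B3LYP/def2-SVP less 6.0 kcal/mol, give or take 1.2 kcal/mol, as far as that span reaches from the median; it is the shift's spread that the margin measures: how near either level comes to the true value is another matter. This step by the rule: -67.6 kcal/mol less 6.0 kcal/mol comes to -73.6 kcal/mol, where B3LYP-D3(BJ)/def2-SVP gives -74.2 kcal/mol, 0.6 kcal/mol away, inside the margin.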